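Question: how high is the barrier of the step below at each of four levels of theory, all applied to the same set of optimised structures?

The step as drawn is `FC(F)(F)C1(C(F)(F)F)C[C:1](=[S:6])C1.C1CC1[C:8](=[O:4])[O:9][OH:5]>>FC(F)(F)C1(C(F)(F)F)C[C:1](=[S:6]=[O:5])C1.C1CC1[C:8]([OH:4])=[O:9]`. In the first molecule, S6 is double-bonded to C1. C1 stands in a four-membered ring between two methylene groups, and the ring carbon across from C1 carries two trifluoromethyl groups. In the second molecule, a cyclopropyl group sits on C8. C8 also carries the carbonyl oxygen O4 and the oxygen O9, which is joined to O5, and O5 bears H5. Comparing the two sides, S6-O5 and H5-O4 form, while O5-H5 and O5-O9 break. C8-O4 drops to a single bond and O9-C8 rises to a double bond. The acid on the right therefore has the former H5 on O4 and O9 as its carbonyl oxygen, and O5 now stands on S6. The trifluoromethyl groups and the cyclopropyl group stay as drawn.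

As drawn, from left to right, this step is an oxidation of a thiocarbonyl compound at sulfur to a sulfine (a thiocarbonyl oxide) by a peracid.

The saddle point and the minima on both sides were optimised at B3LYP-D3(BJ)/def2-SVP in the gas phase, and each of the three other levels is a single point on those structures. How high is the barrier at the level of the optimisation? What does each single point give? How large is each shift? Unless something else is named, barriers are counted from the separated molecules and given in electronic energy, in the gas phase, at B3LYP-D3(BJ)/def2-SVP.

For the optimised structures, the calculation gives an 8.4 kcal/mol barrier in electronic energy above the separated molecules at B3LYP-D3(BJ)/def2-SVP in the gas phase. The first single point yields a 23.1 kcal/mol barrier in electronic energy above the separated molecules at M06-2X/6-31G(d)//B3LYP-D3(BJ)/def2-SVP in the gas phase. Next comes a 17.0 kcal/mol barrier in electronic energy above the separated molecules at ωB97X-D/6-311+G(d,p)//B3LYP-D3(BJ)/def2-SVP in the gas phase. The third single point arrives at an 18.9 kcal/mol barrier in electronic energy above the separated molecules at ωB97X-D/def2-TZVP//B3LYP-D3(BJ)/def2-SVP in the gas phase.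

What separates the two sides of the step as a whole? The level of the optimisation has a reaction energy that comes to -33.2 kcal/mol in electronic energy between the separate, relaxed molecules of the two sides at B3LYP-D3(BJ)/def2-SVP in the gas phase. The first single point yields a reaction energy that comes to -30.8 kcal/mol in electronic energy between the separate, relaxed molecules of the two sides at M06-2X/6-31G(d)//B3LYP-D3(BJ)/def2-SVP in the gas phase. Next comes a reaction energy that comes to -35.9 kcal/mol in electronic energy between the separate, relaxed molecules of the two sides at ωB97X-D/6-311+G(d,p)//B3LYP-D3(BJ)/def2-SVP in the gas phase. The third single point arrives at a reaction energy that comes to -47.0 kcal/mol in electronic energy between the separate, relaxed molecules of the two sides at ωB97X-D/def2-TZVP//B3LYP-D3(BJ)/def2-SVP in the gas phase.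

How large is the shift in the barrier for each single point, taken in the same sequence? In electronic energy in the gas phase, the change from B3LYP-D3(BJ)/def2-SVP to M06-2X/6-31G(d)//B3LYP-D3(BJ)/def2-SVP raises the barrier, counted from the separated molecules, by 14.7 kcal/mol. For the second single point, in electronic energy in the gas phase, the change from B3LYP-D3(BJ)/def2-SVP to ωB97X-D/6-311+G(d,p)//B3LYP-D3(BJ)/def2-SVP raises the barrier, counted from the separated molecules, by 8.6 kcal/mol. For the third, in electronic energy in the gas phase, the change from B3LYP-D3(BJ)/def2-SVP to ωB97X-D/def2-TZVP//B3LYP-D3(BJ)/def2-SVP raises the barrier, counted from the separated molecules, by 10.5 kcal/mol.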